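The azimine `CC(=O)[N-:8]/[N+:3](C)=[N:1]/C(F)(F)F` carries an acetyl group on N8, a methyl group on N3 and a trifluoromethyl group on N1; N8 bears the formal negative charge and N3 the formal positive charge. Its partner `Br[C:7]#[CH:6]` has bromine on C7 and hydrogen on C6. The step as drawn is `CC(=O)[N-:8]/[N+:3](C)=[N:1]/C(F)(F)F.Br[C:7]#[CH:6]>>CC(=O)[N:8]1[N:3](C)[N:1](C(F)(F)F)[C:7](Br)=[CH:6]1`. As drawn, from left to right, this step is a 1,3-dipolar cycloaddition of an azimine to an alkyne. N1-C7 and N8-C6 form and close a ring of five atoms, N1-N3 drops to a single bond, and the drawn product has a double bond between C7 and C6.

The forecaster reasoned that the acetyl group delocalizes the charge of N8 into the carbonyl, which would leave that end less nucleophilic. Bending the azimine for bonding should then cost extra energy. The trifluoromethyl group on N1 was thought to lower the occupied orbitals of the azimine and to weaken their interaction with the empty orbital of the alkyne. Bromine should polarise the triple bond to make C6 the better site for N8, and that should help somewhat. The forecaster concluded that these effects would give a somewhat sluggish step. For the overall energy, two new single bonds in place of pi bonding should make the step strongly exothermic. The forecaster reasoned that lone-pair repulsion among the three adjacent nitrogens would trim that gain. The acetyl group should also lose the delocalisation it enjoyed in the azimine. The step would then stay clearly downhill.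

A number for the climb needs a convention: energies are given in electronic energy at ωB97M-V/def2-TZVP//B3LYP-D3(BJ)/def2-SVP in the gas phase, unless something else is named, and a barrier is counted from the separated molecules. The calculation arrives at a barrier in electronic energy above the separated molecules at ωB97M-V/def2-TZVP//B3LYP-D3(BJ)/def2-SVP in the gas phase that comes to 14.3 kcal/mol. The blind forecast of 18.0 kcal/mol for the barrier in electronic energy above the separated molecules at ωB97M-V/def2-TZVP//B3LYP-D3(BJ)/def2-SVP in the gas phase lies 3.7 kcal/mol over the calculated value. The same structures can be carried through other levels. With the saddle point and the minima on both sides kept as optimised at B3LYP-D3(BJ)/def2-SVP, the barrier in electronic energy above the separated molecules in the gas phase comes to 7.8 kcal/mol at B3LYP-D3(BJ)/def2-SVP, 6.9 kcal/mol at B3LYP-D3(BJ)/6-31G(d), 15.3 kcal/mol at M06-2X/def2-TZVP, 11.6 kcal/mol at ωB97X-D/def2-SVP and 14.3 kcal/mol at ωB97M-V/def2-TZVP. Starting from the level of the geometry, going from B3LYP-D3(BJ)/def2-SVP to B3LYP-D3(BJ)/6-31G(d)//B3LYP-D3(BJ)/def2-SVP, in electronic energy in the gas phase, moves the barrier, counted from the separated molecules, by 0.9 kcal/mol, which counts as about the same. Next, going from B3LYP-D3(BJ)/def2-SVP to ωB97X-D/def2-SVP//B3LYP-D3(BJ)/def2-SVP, in electronic energy in the gas phase, raises the barrier, counted from the separated molecules, by 3.8 kcal/mol. In the same comparison, going from B3LYP-D3(BJ)/def2-SVP to M06-2X/def2-TZVP//B3LYP-D3(BJ)/def2-SVP, in electronic energy in the gas phase, raises the barrier, counted from the separated molecules, by 7.5 kcal/mol.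

On where the step leads, the blind forecast of -35.0 kcal/mol for the reaction energy in electronic energy between the separate, relaxed molecules of the two sides at ωB97M-V/def2-TZVP//B3LYP-D3(BJ)/def2-SVP in the gas phase lies 33.9 kcal/mol over the calculated value. The step has a reaction energy in electronic energy between the separate, relaxed molecules of the two sides at ωB97M-V/def2-TZVP//B3LYP-D3(BJ)/def2-SVP in the gas phase that comes to -68.9 kcal/mol. The path has a reaction energy in electronic energy between the minima at the two ends of the path at ωB97M-V/def2-TZVP//B3LYP-D3(BJ)/def2-SVP in the gas phase that comes to -63.7 kcal/mol. The same path shows a reaction energy in electronic energy between the minima at the two ends of the path at B3LYP-D3(BJ)/def2-SVP in the gas phase that comes to -62.7 kcal/mol.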